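`CC[C:8](CC)=[CH:9][CH2:7][N:6]=[N+:4]=[N-:3]>>CC[C:8](CC)([CH:9]=[CH2:7])[N:3]=[N+:4]=[N-:6]`

`C1COC([C:8](C2OCCO2)=[CH:9][CH2:7][N:6]=[N+:4]=[N-:3])O1>>C1COC([C:8](C2OCCO2)([N:3]=[N+:4]=[N-:6])[CH:9]=[CH2:7])O1`

The two reactions drawn here belong to one class: read from left to right, each is a [3,3]-sigmatropic shift of an allylic azide (Winstein rearrangement).

Same in both reactions: a three-carbon unit, C7, C9 and C8, and an azide chain whose nitrogens run N6, N4, N3. Each reactant is an allylic azide. C7 is a methylene bonded to N6, C9 carries one hydrogen, and C9 is double-bonded to C8. In both reactions N3-C8 forms and N6-C7 breaks. C9-C8 drops to a single bond and C7-C9 rises to a double bond. The three nitrogens stay linked in the same sequence, with N4 in the middle, and N3, the terminal nitrogen of the reactant, hands that role to N6.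

The one change sits on C8, an atom that gains a bond. In the ethyl member C8 carries two ethyl groups. In the 1,3-dioxolan-2-yl member C8 carries two 1,3-dioxolan-2-yl groups, each attached through its ring carbon between the two oxygens. Each of these groups is a five-membered ring of three carbons and two oxygens. C7 and C9 carry neither kind of group.

Each product is again an allylic azide, now with a terminal vinyl group made of C9 and C7. C8 carries four groups in each product: the azide, bonded through N3, the vinyl group, and the member's two groups.

Which barrier is the lower is said only for gaps over 1.0 kcal/mol; each structure is the one optimised in the gas phase, with the solvent model added by a single-point calculation; both members' barriers are counted from the reactant at its lowest located minimum; the barriers are given in electronic energy, all of them at B3LYP-D3(BJ)/def2-SVP.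

In the gas phase the calculation gives 23.0 kcal/mol for the ethyl member and 24.6 kcal/mol for the 1,3-dioxolan-2-yl member: the two lie 1.6 kcal/mol apart, and the ethyl member has the lower barrier.

In a conductor-like polarizable continuum model of acetonitrile the barrier is 21.1 kcal/mol for the ethyl member and 23.5 kcal/mol for the 1,3-dioxolan-2-yl member: the ethyl member has the lower barrier, by 2.4 kcal/mol.

The ethyl member's barrier moves by -1.9 kcal/mol from the gas phase to the conductor-like model of acetonitrile, the 1,3-dioxolan-2-yl member's by -1.1 kcal/mol; taken as the 1,3-dioxolan-2-yl member's barrier less the ethyl member's, the gap is +1.6 kcal/mol in the gas phase and +2.4 kcal/mol in the conductor-like model of acetonitrile, a move of 0.8 kcal/mol.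

With 106 pairs of 82 reactions of this class counted, 1.6 kcal/mol is the median size of a barrier's move and 1.3 kcal/mol that of a gap's; eight of ten gaps move by 1.9 kcal/mol or less; of the 92 pairs whose gap is called in the gas phase, the order in the conductor-like model of acetonitrile is the same in 88, the reverse in none and too close to call in 4; this pair is among those counted.

For a further pair of this class, what the gap is in the gas phase serves as the estimate in the conductor-like model of acetonitrile, and eight of ten stay within 1.9 kcal/mol of that; against a gap's 1.3 kcal/mol, a barrier's own median move is 1.6 kcal/mol: more, but not twice as much; what is counted is what the change of medium does to a pair's gap, not the error of the continuum model.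

The gap of this pair moves by 0.8 kcal/mol, which lies within the 1.9 kcal/mol that covers eight cases of ten; the order of the two holds, with the ethyl member the lower in the gas phase as in the conductor-like model of acetonitrile.

How often such an estimate holds was counted on some computed cases of the class; for further cases it may hold less often.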